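The forecaster thought of the ester group on the double bond as soon as the two structures came up. The step as drawn is `CC(C)(C)OC(=O)[CH:10]=[CH2:8].C[C:3](=[O:5])[O:2][OH:4]>>CC(C)(C)OC(=O)[C@H:10]1[CH2:8][O:4]1.C[C:3]([OH:5])=[O:2]`. As drawn, from left to right, this step is an epoxidation of an alkene by a peracid (the Prilezhaev reaction). Partner A is `[CH2:8]=[CH:10]C(=O)OC(C)(C)C`, which bears C8 and C10, and partner B is `C[C:3](=[O:5])[O:2][OH:4]`, which bears H4, O2, C3, O4 and O5.

Which bonds must change? The drawing settles that. C8-O4 and C10-O4 form, O4-O2 breaks, O4-H4 breaks and H4-O5 forms. The double bond C8-C10 drops to a single bond. At the acid end, O2-C3 rises to a double bond and C3-O5 drops to a single bond.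

How hard should the step be? It reasoned that the ester group would pull electron density out of the double bond. The forecaster assumed that the peracid oxygen would act as an electrophile, and that a depleted alkene would resist it. The barrier should then stand clearly above that of a plain alkene.

What should the saddle point look like? The forecaster expected O4-O2 to be well stretched there. H4 should still sit mostly on O4, and the hydrogen transfer should lag. The forecaster reasoned that the proton would move across only after the peroxide bond was largely gone. The forecaster concluded that the transition state would be central, with advanced oxygen-oxygen cleavage balanced against an incomplete hydrogen shift and carbon-oxygen bonds only partly formed.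

What sort of point does the calculation reach? The saddle point has a single imaginary frequency of 486i cm-1. Along the path the bonds change in one stage. Its shape is s-trans: the oxygen of the non-reacting carbonyl group on C10 lies on the side of its bond to C10 away from the double bond C8-C10.

How far has the peroxide link stretched? Partner B enters with O4-O2 measuring 1.43 Å at the reactant end of the path. The optimised structure has O4-O2 measuring 1.84 Å at the transition state. The forecast of 1.87 Å for O4-O2 turned out 0.03 Å too long, which counts as a hit.

Where does H4 stand? Partner B starts with O4-H4 measuring 0.99 Å at the reactant end of the path, and the saddle point has O4-H4 measuring 1.02 Å at the transition state. The product `C[C:3](=[O:2])[OH:5]` ends with H4-O5 measuring 0.99 Å at the product end of the path. In the computed saddle point the hydrogen faces O5 with H4-O5 measuring 1.64 Å at the transition state. The forecast of 1.40 Å for H4-O5 turned out 0.24 Å too short.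

How close has O4 come to the two carbons? The product ring closes with C8-O4 measuring 1.43 Å at the product end of the path and C10-O4 measuring 1.42 Å. The saddle point has C8-O4 measuring 1.88 Å at the transition state and C10-O4 measuring 2.19 Å.

How far has each bond come? By bond order is meant the Wiberg bond order in the IAO basis, by charge the IAO charge, at B3LYP-D3(BJ)/def2-SVP. On the carbon side, the bond order of C10-O4 at the transition state, 0.27, is smaller than that of C8-O4, 0.43. C8-O4 has made 46% of its change in bond order at the transition state, and C10-O4 has made 30% of its change in bond order. Among the bonds at the peroxide, O4-O2 has made 47% of its change in bond order. For the hydrogen, O4-H4 has made 10% of its change in bond order, and H4-O5 has made 15% of its change in bond order. On average the several forming and breaking bonds stand at 30% of their change in bond order. The blind forecast that the transition state would be central does not hold: the saddle point is early.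

In what sequence do the bonds move? Along the path O4-O2 changes before H4-O5. Along the path H4-O5 and O4-H4 change together.

What happens to the charges on the three oxygens? O2 carries a charge of -0.16 e on O2 at the reactant end of the path and then a charge of -0.32 e on O2 at the transition state. O5 carries a charge of -0.46 e on O5 at the reactant end of the path and then a charge of -0.52 e on O5 at the transition state. O4 carries a charge of -0.33 e on O4 at the reactant end of the path and then a charge of -0.33 e on O4 at the transition state.

What does the step cost? Energies enter here: here the level is ωB97M-V/def2-TZVP//B3LYP-D3(BJ)/def2-SVP in the gas phase, energies are told in electronic energy and a barrier is measured from the complex of the two partners, save where something else is named. Bending each partner into its saddle-point shape has a price, and the electronic distortion energy of partner B at B3LYP-D3(BJ)/def2-SVP in the gas phase, 26.5 kcal/mol, is larger than that of partner A, 3.4 kcal/mol. Against this stands an electronic interaction energy of -17.2 kcal/mol between the two distorted partners at the transition state at B3LYP-D3(BJ)/def2-SVP in the gas phase. The 3.4 kcal/mol of electronic energy to distort partner A, the 26.5 kcal/mol of electronic energy to distort partner B and the electronic interaction energy of -17.2 kcal/mol between them add up to the barrier of 12.7 kcal/mol in electronic energy above the separated molecules at B3LYP-D3(BJ)/def2-SVP in the gas phase. The step as a whole has a reaction energy that comes to -52.9 kcal/mol between the minima at the two ends of the path, in electronic energy at ωB97M-V/def2-TZVP//B3LYP-D3(BJ)/def2-SVP in the gas phase.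

How high is the climb from the complex? The calculation arrives at a 31.2 kcal/mol barrier above the complex of the two partners, in electronic energy at ωB97M-V/def2-TZVP//B3LYP-D3(BJ)/def2-SVP in the gas phase. The blind forecast of 22.0 kcal/mol for the barrier in electronic energy above the complex of the two partners at ωB97M-V/def2-TZVP//B3LYP-D3(BJ)/def2-SVP in the gas phase turned out 9.2 kcal/mol too low.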